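The groups at the reacting atoms can be read straight from the drawn reaction, `C=CC[N+:9](=[CH2:6])[O-:7].FC(F)(F)C(F)(F)[CH:5]=[CH2:2]>>C=CC[N:9]1[CH2:6][C@H:5](C(F)(F)C(F)(F)F)[CH2:2][O:7]1`. As drawn, from left to right, this step is a 1,3-dipolar cycloaddition of a nitrone to an alkene. The nitrone `C=CC[N+:9](=[CH2:6])[O-:7]` contains a chain of three reacting atoms: the methylene carbon C6 is double-bonded to N9, and N9 is single-bonded to O7. N9 carries the formal positive charge and O7 the formal negative charge. C6 bears two hydrogens and no substituent. The third substituent on N9 is an allyl group, attached through its methylene carbon; the carbon-carbon double bond at the end of that group carries no reacting label and stands unchanged in the product. The alkene `FC(F)(F)C(F)(F)[CH:5]=[CH2:2]` is monosubstituted. C2 is a terminal methylene carbon with two hydrogens. C5 bears one hydrogen and a pentafluoroethyl group, whose difluorinated carbon is bonded directly to C5 and carries a trifluoromethyl group. Two bonds form in this step. C6-C5 joins the nitrone carbon to the substituted alkene carbon, and O7-C2 joins the nitrone oxygen to the terminal alkene carbon. In the same step, C6-N9 drops to a single bond and C5-C2 drops to a single bond. The product contains a new five-membered ring of N9, C6, C5, C2 and O7, and neither N9 nor O7 bears a formal charge. In that ring, C5 is a stereocentre, drawn as one configuration, with the pentafluoroethyl group and one hydrogen as its substituents. Electronic energies in the gas phase, barriers from the complex of the two partners; both levels on geometries from B3LYP-D3(BJ)/def2-SVP. Counted from the separated molecules this step's barrier at B3LYP/def2-SVP is 9.3 kcal/mol: the two first bind to a complex 2.8 kcal/mol below them, and it is from that complex that the climb to the saddle point starts; so the barriers here count from it. The depth of the complex is no sharp number here: in a double-zeta basis close partners borrow each other's basis functions, and that lowers both the complex and the transition state by a few kcal/mol against the separated molecules. At B3LYP/def2-SVP this step's barrier is 12.1 kcal/mol, at B3LYP-D3(BJ)/def2-SVP 10.2 kcal/mol: a move by -1.9 kcal/mol. That move has a median of -2.1 kcal/mol in its class (386 steps computed alike) and runs from -3.4 kcal/mol to -1.1 kcal/mol in eight of ten: this step lies inside that span. The barrier at B3LYP/def2-SVP with the class's median added came within 1.3 kcal/mol of the barrier at B3LYP-D3(BJ)/def2-SVP in eight of ten or more of these steps: allow for as much on a next step of the class. For this step the sum is 10.0 kcal/mol and the barrier at B3LYP-D3(BJ)/def2-SVP 10.2 kcal/mol: 0.2 kcal/mol apart, within the allowance; without the median added the miss is 1.9 kcal/mol; this step is itself among the 386 steps counted.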